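A forecaster looking at this step saw the drawn structures, the bonds that change, the level, the medium and what was asked, and it saw no number of the calculation. The step as drawn is `CO[C@@:9]1(c2ccoc2)[CH:3]=[CH:8][C:7]1=O>>CO/[C:9](c1ccoc1)=[CH:3]/[CH:8]=[C:7]=O`. As drawn, from left to right, this step is an electrocyclic ring opening of a cyclobutenone to a vinylketene.

The reactant contains a four-membered ring. Its atoms are C9, C3, C8 and C7. C9 carries a methoxy group and a furyl group, C7 is the carbonyl carbon, and C3 and C8 share the double bond of the ring. In the product the ring is gone: C7-C9 breaks, C3-C9 rises to a double bond, C8-C3 drops to a single bond and C7-C8 rises to a double bond. C7 ends as the central carbon of the ketene.

The forecaster reasoned that the methoxy group on C9 would rotate outward and that its oxygen lone pair would ease the stretching of C7-C9. The opening should therefore be markedly easier than that of a bare cyclobutenone. The furyl group would be forced inward, and that should offset part of the gain. The forecaster argued that the carbonyl carbon at C7 would ease the opening, since it should pass smoothly into the central ketene carbon. The forecaster concluded that these effects together would set the barrier, and it guessed a single value for it. The forecaster pictured a transition state with C7-C9 stretched well beyond a normal single bond and with the two fragments still interacting strongly. The forecaster assumed an opening close to thermoneutral with the electronic reorganization in mid-course at the saddle point, and it concluded that the transition state should sit centrally.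

How high is the climb? As the convention for the energies, barriers are counted from the minimum at the reactant end of the path; unless something else is named they are given in electronic energy, in the gas phase, at B3LYP-D3(BJ)/def2-SVP. One estimate is a barrier in electronic energy above the minimum at the reactant end of the path at M06-2X/def2-TZVP//B3LYP-D3(BJ)/def2-SVP in the gas phase that comes to 24.8 kcal/mol. A second estimate is a barrier in electronic energy above the minimum at the reactant end of the path at ωB97M-V/def2-TZVP//B3LYP-D3(BJ)/def2-SVP in the gas phase that comes to 26.1 kcal/mol. A third is a barrier in electronic energy above the minimum at the reactant end of the path at ωB97X-D/def2-SVP//B3LYP-D3(BJ)/def2-SVP in the gas phase that comes to 26.7 kcal/mol. Then comes a barrier in electronic energy above the minimum at the reactant end of the path at B3LYP-D3(BJ)/def2-SVP in the gas phase that comes to 21.0 kcal/mol. The blind forecast of 25.0 kcal/mol for the barrier in electronic energy above the minimum at the reactant end of the path at B3LYP-D3(BJ)/def2-SVP in the gas phase was 4.0 kcal/mol too high.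

Turning to the surroundings, going from the gas phase to the SMD (solvation model based on density) continuum model of acetonitrile at B3LYP-D3(BJ)/def2-SVP, in electronic energy, moves the barrier, counted from the reactant at its lowest located minimum, by 0.4 kcal/mol, which counts as about the same. Going from the gas phase to the SMD (solvation model based on density) continuum model of toluene at B3LYP-D3(BJ)/def2-SVP, in electronic energy, moves the barrier, counted from the reactant at its lowest located minimum, by 0.1 kcal/mol, which counts as about the same. The step as a whole comes out with a reaction energy in electronic energy between the minima at the two ends of the path at B3LYP-D3(BJ)/def2-SVP in the gas phase that comes to -10.4 kcal/mol. At this level, that is further downhill than the nearly thermoneutral opening that the forecaster assumed.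

What geometry goes with this climb? The optimised structures have a C7-C9 distance of 1.60 Å at the reactant end of the path and a C7-C9 distance of 2.13 Å at the transition state. The forecast of 2.10 Å for C7-C9 was 0.03 Å too short, which counts as a hit.

The electronic side of the opening comes next, and the bond orders are of Wiberg's kind, in the IAO basis and the charges are IAO charges. At the carbonyl end of the breaking bond the calculation places C7 with a charge of 0.34 e at the reactant end of the path and C7 with a charge of 0.36 e at the transition state. At the other end of that bond stand C9 with a charge of 0.17 e at the reactant end of the path and C9 with a charge of 0.14 e at the transition state.

How far have the bonds of the ring come? The breaking bond shows a C7-C9 bond order of 0.37, and C7-C9 has made 59% of its change in bond order. The remaining three show a C7-C8 bond order of 1.31, a C3-C9 bond order of 1.23 and a C8-C3 bond order of 1.47. Along the path the bonds change in one stage. As for the place of the saddle point on the path, the blind forecast that the transition state would be central holds: the transition state is central.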